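Which molecules stand on the two sides of this step, and which bonds change?

Start with the drawing: `COC(OC)[S@@:9](=[O:4])[S:8][CH3:2]>>COC(OC)[S:9][OH:4].[S:8]=[CH2:2]`. S9 carries a dimethoxymethyl group, a carbon with two methoxy groups and one hydrogen, and O4, drawn double-bonded. S9 is also bonded to S8, which bears the methyl carbon C2, and H2 is one of the three hydrogens on C2. As drawn, from left to right, this step is a syn elimination of a thiosulfinate over five centres, giving a thiocarbonyl compound and a sulfenic acid.

The left side is one molecule, `COC(OC)[S@@:9](=[O:4])[S:8][CH3:2]`, the thiosulfinate, with S9 drawn as a stereocentre. The right side has two: the sulfenic acid `COC(OC)[S:9][OH:4]` and the thiocarbonyl compound `[CH2:2]=[S:8]`, whose C2 bears two hydrogens. H2 passes from C2 to O4: H2-O4 is the new bond on the product side, and H2-C2 is gone. S8-S9 is gone as well, and this parts the two product molecules. S9-O4 drops to a single bond, and C2-S8 rises to a double bond. In the sulfenic acid, S9 has two neighbours, the dimethoxymethyl carbon and O4.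

Electronic energies in the gas phase are used throughout; by reaction energy is meant the difference between the separate, relaxed molecules of the two sides; the two levels differ in how the energy is computed, not in the structures: the geometries are those of B3LYP-D3(BJ)/def2-SVP. From B3LYP/def2-SVP to B3LYP-D3(BJ)/def2-SVP this step's reaction energy goes from 13.5 kcal/mol to 19.6 kcal/mol: the reaction energy shifts by +6.1 kcal/mol. In this class, with 96 steps counted, shifts run from +6.2 kcal/mol to +8.9 kcal/mol in eight cases of ten, with a median of +7.7 kcal/mol; among those counted, this step lies under that span. On a further step of the class, add 7.7 kcal/mol to the value at B3LYP/def2-SVP, and the result estimates that step's reaction energy at B3LYP-D3(BJ)/def2-SVP, usually to within 1.5 kcal/mol, as far as that span reaches from the median; that margin is on the change of level alone. Applied to this step, the rule turns 13.5 kcal/mol into 21.2 kcal/mol (plus 7.7 kcal/mol), where B3LYP-D3(BJ)/def2-SVP gives 19.6 kcal/mol; the two values lie 1.6 kcal/mol apart, outside the margin; without the median shift the two values lie 6.1 kcal/mol apart.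

How often such an estimate holds was counted on some computed cases of the class; for further cases it may hold less often.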